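`[CH:4]#[CH:5].c1cc(O[BH:2]Oc2ccoc2)co1`

Boron atom B2 of the borane `c1cc(O[BH:2]Oc2ccoc2)co1` carries one hydrogen, H2, and two oxygen atoms, and each oxygen links boron to a furan ring. Each furan is a five-membered ring of four carbons and one oxygen, joined to its linking oxygen through a ring carbon that has no bond to the ring oxygen. The two furyloxy groups are identical as drawn. B2 has three neighbours and carries no formal charge. The partner `[CH:4]#[CH:5]` is ethyne: C4 and C5 are joined by a triple bond, and each carries one hydrogen of its own and no other group. The two carbons are equivalent as drawn, so only the labels tell which of them takes boron. The reaction reads `[CH:4]#[CH:5].c1cc(O[BH:2]Oc2ccoc2)co1>>c1cc(O[B:2](Oc2ccoc2)[CH:4]=[CH2:5])co1`. The step drawn here, read from left to right, is a hydroboration of an alkyne by a free monomeric borane, boron and hydrogen adding to one side over four centres. Across the alkyne, boron goes to C4 and its hydrogen goes to C5. Two bonds form, C4-B2 and C5-H2, and B2-H2 breaks, all in the same step. In the product `c1cc(O[B:2](Oc2ccoc2)[CH:4]=[CH2:5])co1`, C4-C5 is a double bond. C4 now bears boron and one hydrogen, C5 bears the former H2 and one hydrogen, and the three neighbours of B2 are C4 and the two oxygens. Electronic energies in the gas phase, barriers from the separated molecules; both levels on geometries from B3LYP-D3(BJ)/def2-SVP. From B3LYP-D3(BJ)/def2-SVP to ωB97M-V/def2-TZVP this step's barrier goes from 23.4 kcal/mol to 25.4 kcal/mol: by +2.0 kcal/mol. In its class the 126 steps computed alike have a median move of +2.0 kcal/mol; eight of ten are found in the span from +1.1 kcal/mol to +3.4 kcal/mol: this step lies inside that span. What carries over to a next step computed alike is the barrier at B3LYP-D3(BJ)/def2-SVP plus the class's median, with an allowance of 1.4 kcal/mol, as an estimate of the barrier at ωB97M-V/def2-TZVP: it held in eight of ten or more of these steps. Left as they are, this step's two barriers are 2.0 kcal/mol apart; once the median is added the distance is 0.0 kcal/mol (the sum: 25.4 kcal/mol): within the allowance. The 126 steps counted include this step.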